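The question: which bonds have to be made and broken in `C[N-:1][N+:9]#[C:4]C(F)(F)F.C[C:3](c1ncco1)=[O:6]>>C[N:1]1[N:9]=[C:4](C(F)(F)F)[O:6][C@@:3]1(C)c1ncco1`, and how high is the barrier of this step?

As drawn, from left to right, this step is a 1,3-dipolar cycloaddition of a nitrile imine to a carbonyl group.

Two bonds have to be made, C4-O6 and N1-C3. Of the bonds already present, C4-N9 drops to a double bond and O6-C3 drops to a single bond. No bond has to be broken outright, and every atom of both reactants stands in the product. N1-N9 is drawn as a single bond on both sides of the arrow.

One reactant is the nitrile imine `C[N-:1][N+:9]#[C:4]C(F)(F)F`. N1 carries a methyl group and the formal negative charge. N9 carries the formal positive charge and has a triple bond to C4, and C4 carries a trifluoromethyl group. The other reactant is the ketone `C[C:3](=[O:6])c1ncco1`. C3 is its carbonyl carbon, double-bonded to O6, and it carries a methyl group and an oxazole ring. That ring has five members, and C3 is attached to the ring carbon that lies between the ring nitrogen and the ring oxygen. None of the atoms of the oxazole ring bears a label. The nitrogen end of the nitrile imine, N1, bonds to the carbonyl carbon, and its carbon end, C4, bonds to the carbonyl oxygen.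

The product `C[N:1]1[N:9]=[C:4](C(F)(F)F)[O:6][C@@:3]1(C)c1ncco1` is neutral at every atom and has a new five-membered ring of N1, N9, C4, O6 and C3. C3 is now a stereocentre bearing O6, N1, the methyl group and the oxazole ring, and C4 bears O6, the trifluoromethyl group and a double bond to N9.

Gas phase, electronic energies, barriers from the separated molecules; the geometries come from B3LYP-D3(BJ)/def2-SVP. This step's barrier reads 10.9 kcal/mol at B3LYP/def2-SVP and 3.5 kcal/mol at B3LYP-D3(BJ)/def2-SVP, a move by -7.4 kcal/mol. Over 35 steps of the class, computed alike, that change has a median of -6.5 kcal/mol; its middle eight tenths run from -8.2 kcal/mol to -4.3 kcal/mol: this step lies inside that span. For a next step of this class computed alike: add the class's median to the barrier at B3LYP/def2-SVP and allow for 2.2 kcal/mol: in eight of ten or more of these steps the sum lay that near the barrier at B3LYP-D3(BJ)/def2-SVP. For this step the sum is 4.4 kcal/mol and the barrier at B3LYP-D3(BJ)/def2-SVP 3.5 kcal/mol: 0.9 kcal/mol apart, within the allowance; taken as it is, the barrier at B3LYP/def2-SVP misses that at B3LYP-D3(BJ)/def2-SVP by 7.4 kcal/mol; this step is one of the 35 steps counted.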